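`[H]/[N:1]=[CH:7]/[C:5](O)=[C:9]=[O:2]`

Let us draw the ring in which the bonds change: at the saddle point the reacting atoms close a ring of four, namely H7, C7, C5 and C9. We start from `[H]/[N:1]=[CH:7]/[C:5](O)=[C:9]=[O:2]` and end at `O[C:5]([CH:9]=[O:2])=[C:7]=[NH:1]`. H7 sits on C7, the imine carbon. C7 is joined to C5, the carbon that bears the hydroxyl group, and C5 is joined to C9, the ketene carbon that carries O2. So the hydrogen travels across C5 from one neighbour to the other. The C7-H7 bond breaks. The C9-H7 bond forms. On the drawing, C5-C7 rises to a double bond and C5-C9 drops to a single bond; the cumulated pair of double bonds moves from the oxygen end of the chain to the nitrogen end, where N1 keeps its own hydrogen.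

Now we need energies, and a convention for them: energies are given in electronic energy at B3LYP-D3(BJ)/def2-SVP in the gas phase, unless something else is named, and a barrier is counted from the minimum at the reactant end of the path. How high is the climb through this four-membered ring? For the geometry's own level the calculation gives a 41.4 kcal/mol barrier in electronic energy above the minimum at the reactant end of the path at B3LYP-D3(BJ)/def2-SVP in the gas phase. And where does the far minimum lie? The calculation gives a reaction energy of 0.8 kcal/mol in electronic energy between the minima at the two ends of the path at B3LYP-D3(BJ)/def2-SVP in the gas phase.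

The saddle point and both minima stay as optimised, and we change only the level of the single points. How much does the number move? We begin with the same functional and basis set, the dispersion term left off: going from B3LYP-D3(BJ)/def2-SVP to B3LYP/def2-SVP//B3LYP-D3(BJ)/def2-SVP, in electronic energy in the gas phase, moves the barrier, counted from the minimum at the reactant end of the path, by 0.2 kcal/mol, which counts as about the same. Next we change functional and basis set: going from B3LYP-D3(BJ)/def2-SVP to M06-2X/def2-TZVP//B3LYP-D3(BJ)/def2-SVP, in electronic energy in the gas phase, raises the barrier, counted from the minimum at the reactant end of the path, by 5.6 kcal/mol. There the calculation gives a reaction energy of 1.4 kcal/mol in electronic energy between the minima at the two ends of the path at M06-2X/def2-TZVP//B3LYP-D3(BJ)/def2-SVP in the gas phase. Then the third functional: going from B3LYP-D3(BJ)/def2-SVP to ωB97M-V/def2-TZVP//B3LYP-D3(BJ)/def2-SVP, in electronic energy in the gas phase, raises the barrier, counted from the minimum at the reactant end of the path, by 5.0 kcal/mol. Its end points give a reaction energy of 1.8 kcal/mol in electronic energy between the minima at the two ends of the path at ωB97M-V/def2-TZVP//B3LYP-D3(BJ)/def2-SVP in the gas phase. Let us write all four barriers side by side on the board: on the geometries optimised at B3LYP-D3(BJ)/def2-SVP, the saddle point's and those of the minima on both sides, the barrier in electronic energy above the minimum at the reactant end of the path in the gas phase comes to 41.1 kcal/mol at B3LYP/def2-SVP, 47.0 kcal/mol at M06-2X/def2-TZVP, 46.3 kcal/mol at ωB97M-V/def2-TZVP and 41.4 kcal/mol at B3LYP-D3(BJ)/def2-SVP.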